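The groups on and next to the reacting atoms can be read from the reaction as drawn: `[CH2:6]=[NH+:4][CH2-:7].c1cc(C[C:8]#[CH:5])co1>>c1cc(C[C:8]2=[CH:5][CH2:6][NH:4][CH2:7]2)co1`. The step drawn here, read from left to right, is a 1,3-dipolar cycloaddition of an azomethine ylide to an alkyne. The azomethine ylide `[CH2:6]=[NH+:4][CH2-:7]` is a chain of three atoms that bears only hydrogens. C6 is a methylene end, double-bonded to N4, and N4 carries one hydrogen and a formal positive charge. C7, the other methylene end, is singly bonded to N4 and carries a formal negative charge. In the alkyne `[CH:5]#[C:8]Cc1ccoc1`, C5 bears one hydrogen and is triple-bonded to C8. C8 carries a methylene linker, which joins it to a furan ring at a ring carbon that is not bonded to the ring oxygen. The product `[CH:5]1=[C:8](Cc2ccoc2)[CH2:7][NH:4][CH2:6]1` is a single molecule with no formal charges. Two new bonds join the partners: C6-C5 and C7-C8. C7, the end drawn with the negative charge, is thus bonded to C8, the alkyne carbon that bears the side chain. The new ring has five atoms: C8, C5, C6, N4 and C7. C6-N4 drops to a single bond, and C5-C8, triple on the left, is the ring's double bond on the right. No pair of atoms bonded on the left stands unbonded on the right. All energies are electronic energies in the gas phase; the geometries come from B3LYP-D3(BJ)/def2-SVP and stay the same at both levels; by reaction energy is meant the difference between the separate, relaxed molecules of the two sides. For this step the calculation gives a reaction energy of -78.2 kcal/mol at B3LYP/def2-SVP and of -84.4 kcal/mol at B3LYP-D3(BJ)/def2-SVP, a shift of -6.2 kcal/mol. Within the class, over 482 counted steps, the median shift is -7.4 kcal/mol and eight of ten fall between -9.2 kcal/mol and -6.0 kcal/mol; this step is among those counted and lies inside that span. As to a further step of the class, the reaction energy at B3LYP-D3(BJ)/def2-SVP is estimated as the one at B3LYP/def2-SVP less 7.4 kcal/mol, allowing 1.8 kcal/mol (how far that span reaches from its median); what the margin covers is the shift's spread among the counted steps, not the error of either level. This step by the rule: -78.2 kcal/mol less 7.4 kcal/mol comes to -85.6 kcal/mol; the calculation at B3LYP-D3(BJ)/def2-SVP has -84.4 kcal/mol, a gap of 1.2 kcal/mol, inside the margin.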